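What could the forecaster see? Only the drawn structures, the list of changing bonds and the question asked. The reactant is `C[C:2](=[C:4]=[NH:1])[C:5](=[O:8])[C:9]#N` and the product is `[H]/[N:1]=[C:4](/[C:9]#N)[C:2](C)=[C:5]=[O:8]`. No energy and no distance from the calculation lay before it.

What do the structures themselves say? In the reactant the cyano carbon C9 is bonded to the carbonyl carbon C5. In the product C9 is bonded to C4, the carbon that carries the nitrogen N1. C2, which bears the methyl group, is bonded to both C5 and C4 on either side of the arrow. So C5-C9 breaks and C9-C4 forms. The reacting atoms C9, C5, C2 and C4 make a ring of four atoms at the saddle point.

How high did the forecaster put the barrier? The forecaster reasoned that the cyano group is small and linear and should migrate readily. It reasoned that the pi system of this group could take up density while the migrating carbon is bound to both termini. The forecaster thought that nitrogen and oxygen draw density out of the termini, so that the bridging carbon would sit over a depleted three-carbon frame. From this the forecaster concluded that the barrier would be appreciable but not prohibitive.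

Where did it put the transition state? The forecaster judged the two sides to be close in energy, so it expected bond making and bond breaking to be evenly balanced. A bridged geometry of that kind should give a central transition state.

What of the two distances? The forecaster expected the breaking bond to be clearly stretched. It expected the forming bond to be the longer of the two, since it thought the receiving carbon would still be partly cumulated.

The RGD1 data set reports no path followed from this saddle point at a DFT level; it assigned the saddle point to this reaction with a trained classifier. The saddle point and the energies are the set's: electronic energies at B3LYP-D3/TZVP in the gas phase, each side as the set optimised it. Ours, at B3LYP-D3(BJ)/def2-SVP on the set's geometries, are the bond orders (Wiberg, IAO basis) and the IAO charges.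

What does the saddle point look like? The calculation gives lengths of 1.88 Å for C9-C4 and 1.92 Å for C5-C9 at the transition state. The bond orders there show C9-C4 with a bond order of 0.47 and C5-C9 with a bond order of 0.41. On the shares of change: C9-C4 stands at 45% of its change in bond order, and C5-C9 stands at 59% of its change in bond order. On their average: the two forming and breaking bonds have made 52% of their change in bond order on average.

What of the frame around the migrating carbon? The calculation gives C5-C2 with a bond order of 1.33 and C2-C4 with a bond order of 1.26. The two bonds to the heteroatoms appear as C5-O8 with a bond order of 1.96 and N1-C4 with a bond order of 2.05. The charges show C9 with a charge of -0.07 e, C5 with a charge of 0.42 e and C4 with a charge of 0.28 e.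

How high is the climb? The calculation gives a barrier of 44.6 kcal/mol above the reactant. Between the two sides it gives a reaction energy that comes to -1.9 kcal/mol. For the way back it gives a reverse barrier above the product that comes to 46.5 kcal/mol.

Now the verdicts, item by item. On the position of the saddle point: the blind forecast that the transition state would be central holds: the transition state is central. On the breaking bond: the blind forecast of 2.05 Å for C5-C9 at the transition state came out 0.13 Å too long, which counts as a hit. On the forming bond: the forecast of 2.15 Å for C9-C4 came out 0.27 Å too long. On the height: the blind forecast of 33.0 kcal/mol for the barrier came out 11.6 kcal/mol too low.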